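`C[N:5]=[C:4]=[N:7]c1cccnc1.[O:8]=[CH:1][OH:2]`

Which of the bonds N7-H2, C4-O8 and O2-H2 have to be made, and which broken, in `C[N:5]=[C:4]=[N:7]c1cccnc1.[O:8]=[CH:1][OH:2]>>C/[N:5]=[C:4](/[NH:7]c1cccnc1)[O:8][CH:1]=[O:2]`? As drawn, from left to right, this step is an addition of a carboxylic acid to a carbodiimide over a ring of six, giving the O-acylisourea.

Two bonds form, N7-H2 and C4-O8, and one breaks, O2-H2. Hydrogen H2 passes from one molecule to the other, and O8 of the acid is the atom that binds to C4.

What are the two molecules on the left? `C[N:5]=[C:4]=[N:7]c1cccnc1` is the carbodiimide, with C4 as its central carbon. N5 carries a methyl group, and N7 carries a pyridine ring through a ring carbon. `[O:8]=[CH:1][OH:2]` is formic acid: O8 is its carbonyl oxygen, O2 its hydroxyl oxygen, and H2 the hydrogen on O2.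

What stands on the right? One molecule, `C/[N:5]=[C:4](/[NH:7]c1cccnc1)[O:8][CH:1]=[O:2]`. N7 now carries the former H2 as well as its pyridine ring, and N7-C4 drops to a single bond.

What becomes of the two oxygens of the acid? They exchange roles. O8 now links C4 to C1, and O8-C1 drops to a single bond. C1-O2 rises to a double bond, and O2 is the carbonyl oxygen of the product, with no hydrogen on it.

Geometries, harmonic frequencies and energies are all computed at B3LYP-D3(BJ)/def2-SVP in the gas phase; in this class two molecules become one; for both reaction energies the reactant side's energy is taken off the product side's: a difference between the separate, relaxed molecules of the two sides. This step has an electronic reaction energy of -19.3 kcal/mol; with zero-point energy it stands at -16.4 kcal/mol: a correction of +2.9 kcal/mol. Every vibration keeps some energy even at absolute zero, its zero-point energy, and the correction is the change of that energy; two molecules end as one, so free motion has turned into further vibrations, and the product side holds more zero-point energy. For the 30,156 computed steps of whatever class in which two molecules become one, the largest with 28 non-hydrogen atoms, +4.5 kcal/mol is the median correction, and from +3.4 kcal/mol to +5.6 kcal/mol lie four in five; a step of an unknown class can go by the rule by the count of molecules: add 4.5 kcal/mol to its electronic reaction energy, with a margin of 1.1 kcal/mol. That count is mostly of cycloadditions, though, and a whole class of any kind can lie outside its margin. +2.7 kcal/mol is the median correction of 71 counted steps of this one class; four in five of them lie from +2.5 kcal/mol to +3.0 kcal/mol; this step's own correction lies inside that range. The class's rule gives a further step's reaction energy with zero-point energy as its electronic reaction energy plus 2.7 kcal/mol, and its margin is 0.3 kcal/mol, and at least four in five of the counted corrections lie that near the median; both margins are on the correction between the two kinds of energy, neither on the level's own error. For this step the estimate by the count of molecules is -14.8 kcal/mol, the computed value -16.4 kcal/mol: 1.6 kcal/mol away, outside the count's margin of 1.1 kcal/mol. The class's rule on this step: -19.3 kcal/mol plus 2.7 kcal/mol gives -16.6 kcal/mol, which lies 0.2 kcal/mol from the computed -16.4 kcal/mol, inside the class's margin of 0.3 kcal/mol; the nearer estimate is the class's.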